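In `Fc1ccc([C:8]#[N+:2][O-:4])cc1.CS[C:3]#[C:7]C>>CS[c:3]1[c:8](-c2ccc(F)cc2)[n:2][o:4][c:7]1C`, C8 carries the para-fluorophenyl ring and N2 joins C8 to O4, while on the alkyne C3 bears the methylthio group and C7 bears a methyl group. As drawn, from left to right, this step is a 1,3-dipolar cycloaddition of a nitrile oxide to an alkyne. Two bonds form, C8-C3 and O4-C7, and at the transition state the reacting atoms form a ring of five atoms.

From the structures the forecaster reasoned that the methylthio group should help the barrier. The sulfur was thought to soften the alkyne and narrow its gap. The forecaster argued that substitution at both alkyne ends should slow the step. It also expected the conjugated aryl ring to lower the reactivity of the dipole a little. The forecaster judged the barrier from the balance of these effects. For the reaction energy, the forecaster reasoned that two pi bonds would be traded for two sigma bonds. It expected the new aromatic ring and the loss of the high-energy nitrile oxide to make the step exothermic.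

What follows is electronic energy at ωB97M-V/def2-TZVP on geometries from B3LYP-D3(BJ)/def2-SVP in the gas phase wherever nothing else is named, with each barrier counted from the separated molecules. The calculation finds a barrier of 13.9 kcal/mol in electronic energy above the separated molecules at ωB97M-V/def2-TZVP//B3LYP-D3(BJ)/def2-SVP in the gas phase. On the height of this climb, the blind forecast of 14.0 kcal/mol for the barrier in electronic energy above the separated molecules at ωB97M-V/def2-TZVP//B3LYP-D3(BJ)/def2-SVP in the gas phase was 0.1 kcal/mol too high, which counts as a hit.

Zero-point energy enters first and brings a barrier of 14.4 kcal/mol in electronic energy with zero-point energy above the separated molecules at ωB97M-V/def2-TZVP//B3LYP-D3(BJ)/def2-SVP in the gas phase. Seen as a shift, going from electronic energy to electronic energy with zero-point energy at B3LYP-D3(BJ)/def2-SVP in the gas phase moves the barrier, counted from the separated molecules, by 0.5 kcal/mol, which counts as about the same. The enthalpy of activation is the enthalpy difference between the transition state and the separated molecules, a quantity that holds the electronic energy together with zero-point and thermal terms. Here it appears as a barrier of 14.1 kcal/mol in enthalpy above the separated molecules at ωB97M-V/def2-TZVP//B3LYP-D3(BJ)/def2-SVP in the gas phase. As a shift, going from electronic energy to enthalpy at B3LYP-D3(BJ)/def2-SVP in the gas phase moves the barrier, counted from the separated molecules, by 0.2 kcal/mol, which counts as about the same.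

Free energy comes next, and the harmonic treatment yields a barrier of 27.3 kcal/mol in free energy (harmonic, 1 atm) above the separated molecules at ωB97M-V/def2-TZVP//B3LYP-D3(BJ)/def2-SVP in the gas phase. On the geometry's own footing, going from electronic energy to free energy (harmonic, 1 atm) at B3LYP-D3(BJ)/def2-SVP in the gas phase raises the barrier, counted from the separated molecules, by 13.4 kcal/mol. With the low modes after Grimme, the figure becomes a barrier of 27.9 kcal/mol in free energy (low modes after Grimme, 1 atm) above the separated molecules at ωB97M-V/def2-TZVP//B3LYP-D3(BJ)/def2-SVP in the gas phase. The standard state is the last choice of this kind, and its harmonic form reads as a barrier of 25.4 kcal/mol in free energy (harmonic, 1 M) above the separated molecules at ωB97M-V/def2-TZVP//B3LYP-D3(BJ)/def2-SVP in the gas phase. Its form with the low modes after Grimme is a barrier of 26.0 kcal/mol in free energy (low modes after Grimme, 1 M) above the separated molecules at ωB97M-V/def2-TZVP//B3LYP-D3(BJ)/def2-SVP in the gas phase.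

The same geometries can also be taken to other levels: with the saddle point and the minima on both sides kept as optimised at B3LYP-D3(BJ)/def2-SVP, the barrier in electronic energy above the separated molecules in the gas phase comes to 10.2 kcal/mol at B3LYP-D3(BJ)/def2-SVP, 10.7 kcal/mol at PBE0-D3(BJ)/def2-SVP, 12.9 kcal/mol at PBE0-D3(BJ)/def2-TZVP and 13.9 kcal/mol at ωB97M-V/def2-TZVP. Taken one at a time, in electronic energy in the gas phase, the change from B3LYP-D3(BJ)/def2-SVP to PBE0-D3(BJ)/def2-SVP//B3LYP-D3(BJ)/def2-SVP moves the barrier, counted from the separated molecules, by 0.5 kcal/mol, which counts as about the same. In the same comparison, in electronic energy in the gas phase, the change from B3LYP-D3(BJ)/def2-SVP to PBE0-D3(BJ)/def2-TZVP//B3LYP-D3(BJ)/def2-SVP raises the barrier, counted from the separated molecules, by 2.7 kcal/mol.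

Continuum solvents come last. For the polar medium, going from the gas phase to a conductor-like polarizable continuum model of acetonitrile at B3LYP-D3(BJ)/def2-SVP, in electronic energy, raises the barrier, counted from the separated molecules, by 2.2 kcal/mol, and going from the gas phase to the SMD (solvation model based on density) continuum model of acetonitrile at B3LYP-D3(BJ)/def2-SVP, in electronic energy, raises the barrier, counted from the separated molecules, by 2.4 kcal/mol. For the second medium, going from the gas phase to a conductor-like polarizable continuum model of toluene at B3LYP-D3(BJ)/def2-SVP, in electronic energy, raises the barrier, counted from the separated molecules, by 1.2 kcal/mol, and going from the gas phase to the SMD (solvation model based on density) continuum model of toluene at B3LYP-D3(BJ)/def2-SVP, in electronic energy, raises the barrier, counted from the separated molecules, by 2.1 kcal/mol.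

The path ends with a -79.1 kcal/mol reaction energy in electronic energy between the minima at the two ends of the path at ωB97M-V/def2-TZVP//B3LYP-D3(BJ)/def2-SVP in the gas phase. The same two minima also have a -73.6 kcal/mol reaction energy in electronic energy between the minima at the two ends of the path at B3LYP-D3(BJ)/def2-SVP in the gas phase. The separate molecules show a -85.0 kcal/mol reaction energy in electronic energy between the separate, relaxed molecules of the two sides at ωB97M-V/def2-TZVP//B3LYP-D3(BJ)/def2-SVP in the gas phase. The blind forecast of -70.0 kcal/mol for the reaction energy in electronic energy between the separate, relaxed molecules of the two sides at ωB97M-V/def2-TZVP//B3LYP-D3(BJ)/def2-SVP in the gas phase was 15.0 kcal/mol too high.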